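`C[N+:5](C)([CH2-:9])[CH2:2][CH2:7]C1CCC1`

Start at N5. It carries a positive formal charge, two methyl groups and two carbon arms. One arm is C9, a methylene end with the negative formal charge. The other arm is C2, a methylene joined to C7, and C7 bears H7, a second hydrogen and a cyclobutyl ring, four carbons attached through one ring carbon. Write the step down: `C[N+:5](C)([CH2-:9])[CH2:2][CH2:7]C1CCC1>>C[N:5](C)[CH3:9].C1CC([CH:7]=[CH2:2])C1`. As drawn, from left to right, this step is an alpha',beta elimination of a free ammonium ylide over five centres, the ylide carbon taking the beta hydrogen, giving an alkene and a tertiary amine. What do you have on the left? One molecule, the ylide, with both formal charges on neighbouring atoms, N5 and C9. What do you have on the right? Two neutral molecules: trimethylamine, `C[N:5](C)[CH3:9]`, and vinylcyclobutane, `[CH2:2]=[CH:7]C1CCC1`. Which bond is new at the hydrogen? H7-C9 forms, and C9 becomes a methyl group on N5. Which bonds are gone? H7-C7 breaks, and C2-N5 breaks as well. H7 passes from C7 to C9. Now count the hydrogens: C9 has two on the left and three on the right, and C7 has two on the left and one on the right. C7-C2 rises to a double bond, with C2 as the terminal methylene of the alkene and C7 as its inner carbon, bearing the cyclobutyl ring. The energies are electronic, in the gas phase; a reaction energy is the difference between the separate, relaxed molecules of the two sides; the two levels differ in how the energy is computed, not in the structures: the geometries are those of B3LYP-D3(BJ)/def2-SVP. For this step the calculation gives a reaction energy of -40.7 kcal/mol at B3LYP-D3(BJ)/def2-SVP and of -41.9 kcal/mol at B3LYP-D3(BJ)/def2-TZVP, a shift of -1.2 kcal/mol. Over 35 counted steps of this class, the shift has a median of -2.2 kcal/mol, eight of ten from -3.3 kcal/mol to -1.0 kcal/mol; this step, one of those counted, lies inside that span. Given a further step of the class, the class's rule gives that step's reaction energy at B3LYP-D3(BJ)/def2-TZVP as the one at B3LYP-D3(BJ)/def2-SVP less 2.2 kcal/mol, usually to within 1.2 kcal/mol, that span's farthest reach from its median; that margin is on the change of level alone; in this class the margin exceeds half of the median shift (1.2 kcal/mol against 2.2 kcal/mol): eight of ten counted steps shift the same way, by anything from -3.3 kcal/mol to -1.0 kcal/mol, so the rule gives the direction rather than the size. Worked on this step, -40.7 kcal/mol less 2.2 kcal/mol makes -42.9 kcal/mol; the calculation at B3LYP-D3(BJ)/def2-TZVP has -41.9 kcal/mol; the difference, 1.0 kcal/mol, is inside the margin; taken over unchanged, the value at B3LYP-D3(BJ)/def2-SVP would lie 1.2 kcal/mol from the one at B3LYP-D3(BJ)/def2-TZVP.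

How often such an estimate holds was counted on some computed cases of the class; for further cases it may hold less often.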